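How high is the barrier of the one step drawn here?

The reaction reads `c1cc2ccn(c2cc1Br)CC[N:1]1CCCN(CC1)C1CCCCC1.[Cl:7][CH2:3]C(=O)NC>>CNC(=O)[CH2:3][N@@+:1]1(CCn2ccc3ccc(Br)cc32)CCCN(C2CCCCC2)CC1.[Cl-:7]`.

In kind, the step is a halide displacement at carbon by a tertiary amine.

What must change between the two sides? Comparing the labels gives two bonds: N1-C3 forms and C3-Cl7 breaks. The drawing shows every other bond the same on both sides.

What stands around the reacting atoms? The substrate holds a seven-membered ring with two nitrogens. N1 is one of them. Its ring neighbours are two methylene carbons, and its third substituent is a two-carbon chain that runs to the nitrogen of a bromoindole. The second ring nitrogen carries a cyclohexyl group. In the chloroacetamide, C3 is a methylene carbon between Cl7 and the carbonyl carbon of a methylamide group. In the product, N1 bears four carbons and a formal positive charge, and Cl7 stands alone as chloride.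

How long are the two bonds in each picture? The chloroacetamide has C3-Cl7 measuring 1.79 Å at the reactant end. The saddle point shows 2.03 Å for N1-C3 and 2.33 Å for C3-Cl7 at the saddle point. The product has an N1-C3 length of 1.51 Å in the path's last minimum.

For what comes next, bond orders (Wiberg) and charges are from GFN2-xTB. How far has each bond changed at the transition state? The transition state has N1-C3 with a bond order of 0.37 in the transition state and C3-Cl7 with a bond order of 0.50.

Which partner gives electrons to the other? The substrate has given up charge at the transition state, and the chloroacetamide has taken up charge at the transition state.

That leaves the height asked about at the opening. For the energy, gas-phase free energy (298 K, 1 atm, low modes after Grimme) is meant, counted from the isolated molecules, except where stated. Energies and geometries rest on OrbMol v2, a neural network potential. For this step the calculation returns a barrier of 36.5 kcal/mol. The path started from one initial conformer. The potential was trained to match ωB97M-V with def2-TZVPD.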